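`O=[N+]([O-])c1cccc([N+:4]([CH-:7][CH:1]=[CH2:9])=[CH2:6])c1`

The reactant is built around N4, which bears a formal positive charge and three carbon neighbours. One neighbour is a phenyl ring with a nitro group in the meta position. Another is C6, a methylene end joined to N4 by a double bond. The third is C7, a carbon with one hydrogen and a formal negative charge. C7 is bonded to C1, and C1 is joined by a double bond to C9, a second methylene end, so a vinyl group sits on C7. The five atoms C6, N4, C7, C1 and C9 thus form an open chain with a methylene group at each terminus. The step as drawn is `O=[N+]([O-])c1cccc([N+:4]([CH-:7][CH:1]=[CH2:9])=[CH2:6])c1>>O=[N+]([O-])c1cccc([N:4]2[CH:7]=[CH:1][CH2:9][CH2:6]2)c1`.

As drawn, from left to right, this step is a 1,5-electrocyclisation of a C-vinyl azomethine ylide.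

Comparing the two sides, the one new bond is C6-C9, which links the two methylene ends. The product carries a five-membered ring. In that ring, as drawn, C7-C1 rises to a double bond, N4-C6 drops to a single bond and C1-C9 drops to a single bond. The formal charges on N4 and C7 are gone in the drawn product, while the nitro group and the phenyl ring are drawn alike on both sides.

The path itself needs a calculation. The level is B3LYP-D3(BJ)/def2-SVP in the gas phase and the energies are given in electronic energy, unless something else is named; a barrier is counted from the minimum at the reactant end of the path. The bond orders are of Wiberg's kind, in the IAO basis. Along the path, the bond to follow is C6-C9.

Where does the transition state lie? The transition state comes at 35% of the stretch of the path in which the bonds change. What are the energy, the length and the bond order of C6-C9 at that saddle point? 35% into the stretch of the path in which the bonds change, the electronic energy at B3LYP-D3(BJ)/def2-SVP in the gas phase stands at 8.2 kcal/mol above the minimum at the reactant end of the path; C6-C9 is 2.51 Å long (bond order 0.43). How high is the barrier to this transition state? The climb comes out as an 8.2 kcal/mol barrier in electronic energy above the minimum at the reactant end of the path at B3LYP-D3(BJ)/def2-SVP in the gas phase. Beside it stands a 7.7 kcal/mol barrier in electronic energy above the minimum at the reactant end of the path at ωB97M-V/def2-TZVP//B3LYP-D3(BJ)/def2-SVP in the gas phase. How far has the bond change come at the transition state? Judged by how far the bond change has come at the transition state, 31% (under 40% early, over 60% late), the transition state is early; the per cent of the stretch says where it lies on the way, which is another measure. The path has a single stage.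

At what place on the path has the new bond between C6 and C9 reached the midpoint of its change? C6-C9 is half changed at 49% of the stretch of the path in which the bonds change. Where do C6 and C9 stand at a point further along the stretch? 76% into the stretch of the path in which the bonds change, the electronic energy at B3LYP-D3(BJ)/def2-SVP in the gas phase stands at 10.0 kcal/mol below the minimum at the reactant end of the path; C6-C9 is 2.03 Å long (bond order 0.86). The point at 76% of that stretch is not the path's end: its energy stands 35.6 kcal/mol above the minimum at the product end of the path. The step comes out with a -45.6 kcal/mol reaction energy in electronic energy between the minima at the two ends of the path at B3LYP-D3(BJ)/def2-SVP in the gas phase.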